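Notes on this one, starting at the reactant end, with every bond still as drawn: `C/[N+:6]([O-:3])=[CH:7]/c1cccc(C(F)(F)F)c1.CS[C:4]#[CH:2]>>CS[C:4]1=[CH:2][O:3][N:6](C)[C@@H:7]1c1cccc(C(F)(F)F)c1`. The step drawn here, read from left to right, is a 1,3-dipolar cycloaddition of a nitrone to an alkyne.

Left-hand partner: N6 carries a methyl group, is doubly bonded to C7 and singly bonded to O3. The formal plus charge stands on N6 and the formal minus charge on O3. C7 holds one hydrogen and a benzene ring bearing a trifluoromethyl group. Right-hand partner: C4 and C2 are joined by a triple bond. C4 carries the methylthio group through its sulfur atom, and C2 carries a hydrogen. At this end, C4 and C2 have no bond to C7 or O3.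

Now the bookkeeping on the drawing. Two bonds form: C7-C4 and O3-C2. Each end of the carbon-carbon triple bond picks up one end of the three-atom unit C7, N6, O3, so a ring closes. The drawn product holds a five-membered ring that reads O3, N6, C7, C4, C2 and back to O3. In that ring, O3 stands between N6 and C2, and C7 stands between N6 and C4. C7-N6 drops to a single bond. C4-C2 is drawn as a double bond in the product. The formal charges on N6 and O3 are gone from the drawing. Every substituent stays where it was: the methyl group on N6, the benzene ring and the hydrogen on C7, the methylthio group on C4, the hydrogen on C2.

Time to put numbers on this. For the energies, the level is B3LYP-D3(BJ)/def2-SVP in the gas phase, the energies are given in electronic energy and a barrier is counted from the complex of the two partners, unless something else is named. For the bonds, the bond orders are of Wiberg's kind, in the IAO basis and the charges are IAO charges.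

The atom pairs to watch are C7 with C4 and O3 with C2. 3% of the way along the stretch of the path in which the bonds change, the electronic energy at B3LYP-D3(BJ)/def2-SVP in the gas phase lies 7.3 kcal/mol above the complex of the two partners; C7-C4 measures 2.71 Å (bond order 0.05), O3-C2 measures 2.40 Å (0.08).

Where does the transition state lie? 43% of the stretch of the path in which the bonds change lies before the transition state.

How high is it? The calculation finds a barrier that comes to 15.7 kcal/mol above the complex of the two partners, in electronic energy at B3LYP-D3(BJ)/def2-SVP in the gas phase. Beside that stands a barrier that comes to 18.2 kcal/mol above the complex of the two partners, in electronic energy at ωB97M-V/def2-TZVP//B3LYP-D3(BJ)/def2-SVP in the gas phase.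

How far have the two forming bonds come at that point? At the transition state the two forming bonds stand, on average, at 33% of their change in bond order; under 40% counts as early and over 60% as late, so it is early; the per cent of the stretch measures something else, the place on the way. Along the path the bonds change in one stage.

Back to C7-C4 and O3-C2, now beyond the transition state. 49% of the way along the stretch of the path in which the bonds change, the electronic energy at B3LYP-D3(BJ)/def2-SVP in the gas phase lies 15.2 kcal/mol above the complex of the two partners; C7-C4 measures 2.21 Å (bond order 0.37), O3-C2 measures 1.92 Å (0.47). At 49% of that stretch the path is not yet at its end: the energy there lies 50.9 kcal/mol above the minimum at the product end of the path. The step carries a -35.7 kcal/mol reaction energy between the minima at the two ends of the path, in electronic energy at B3LYP-D3(BJ)/def2-SVP in the gas phase.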